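Note to self, one step, read from the structures. The forecaster saw the structures, the bonds that change, the level, the medium and the question, and it saw no number from the calculation.

The step as drawn: `COC(=O)[C:7]#[N+:5][N-:1]C.C[C:6]#[C:8]c1ccoc1>>COC(=O)[c:7]1[n:5][n:1](C)[c:8](-c2ccoc2)[c:6]1C`. As drawn, from left to right, this step is a 1,3-dipolar cycloaddition of a nitrile imine to an alkyne. Partner A is `C[N-:1][N+:5]#[C:7]C(=O)OC`, which bears N1, N5 and C7, and partner B is `C[C:6]#[C:8]c1ccoc1`, which bears C6 and C8.

Reading it off: partner A has the ester group on C7 and a methyl group on N1, with N5 between them. It carries a formal plus on N5 and a formal minus on N1, and the product carries neither. Partner B has a methyl group on C6 and a furan ring on C8. Two bonds form, C7-C6 and N1-C8, and they close a ring of five atoms with N5 inside it.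

The forecaster reasoned that the ester group would make C7 the electrophilic end of the dipole. It reasoned that the furan ring and the methyl group should make the alkyne electron rich. The forecaster expected the filled orbital of the alkyne to feed the empty orbital of the dipole. The forecaster expected C7-C6 to be clearly shorter than N1-C8 at the saddle point because the carbon end of the dipole should have the larger coefficient in the accepting orbital. The furan ring on C8 should add some cost to closing N1-C8. The forecaster judged that creating the new ring should release a great deal of energy. The forecaster concluded that such a step should be easy, with an early transition state and both forming bonds still long. The forecaster guessed a figure for the barrier and one for each length.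

Now the calculation, geometry before energy. The path has a single stage. For the carbon-carbon bond in the making, the optimised structures have C7-C6 at 1.42 Å at the product end of the path and C7-C6 at 2.31 Å at the transition state. As for that length, the forecast of 2.22 Å for C7-C6 was 0.09 Å too short, which counts as a hit. For the carbon-nitrogen bond in the making, the same structures have N1-C8 at 1.38 Å at the product end of the path and N1-C8 at 2.48 Å at the transition state. The forecast of 2.50 Å for N1-C8 was 0.02 Å too long, which counts as a hit.

A definition for reading what comes next: by bond order is meant the Wiberg bond order in the IAO basis, by charge the IAO charge, at B3LYP-D3(BJ)/def2-SVP. The bonds already drawn appear as N5-N1 with a bond order of 1.54 at the transition state, C7-N5 with a bond order of 1.97 and C6-C8 with a bond order of 2.50. For the pair in the making, the bond order of N1-C8 at the transition state, 0.15, is smaller than that of C7-C6, 0.23. How far have they come? C7-C6 has covered 18% of the way to its product bond order at the transition state, and N1-C8 has covered 13% of the way to its product bond order. On average the two forming bonds stand at 15% of their change in bond order. On the position along the path, the blind forecast that the transition state would be early holds: the transition state is early.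

Energies from here on. The level is ωB97M-V/def2-TZVP//B3LYP-D3(BJ)/def2-SVP in the gas phase, the energies are given in electronic energy and a barrier is counted from the separated molecules, unless something else is named. Between the partners, the electronic distortion energy of partner A at B3LYP-D3(BJ)/def2-SVP in the gas phase, 11.9 kcal/mol, is larger than that of partner B, 7.3 kcal/mol. The 11.9 kcal/mol of electronic energy to distort partner A, the 7.3 kcal/mol of electronic energy to distort partner B and the electronic interaction energy of -14.4 kcal/mol between them add up to the barrier of 4.8 kcal/mol in electronic energy above the separated molecules at B3LYP-D3(BJ)/def2-SVP in the gas phase. Across the whole step the calculation has a reaction energy that comes to -113.3 kcal/mol between the separate, relaxed molecules of the two sides, in electronic energy at ωB97M-V/def2-TZVP//B3LYP-D3(BJ)/def2-SVP in the gas phase.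

Now the height of the pass. With the saddle point and the minima on both sides kept as optimised at B3LYP-D3(BJ)/def2-SVP, the barrier in electronic energy above the separated molecules in the gas phase comes to 4.8 kcal/mol at B3LYP-D3(BJ)/def2-SVP, 11.9 kcal/mol at B3LYP/6-31G(d), 11.2 kcal/mol at M06-2X/def2-TZVP, 8.1 kcal/mol at ωB97X-D/def2-SVP and 8.9 kcal/mol at ωB97M-V/def2-TZVP. The blind forecast of 12.0 kcal/mol for the barrier in electronic energy above the separated molecules at ωB97M-V/def2-TZVP//B3LYP-D3(BJ)/def2-SVP in the gas phase was 3.1 kcal/mol too high.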